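Which bonds change when these two molecules meet, and how is the barrier of their step to be read for a further reaction of its kind? Read off the structures, `CC(=O)[C:7]#[N+:1][O-:5]` carries an acetyl group on C7, and `C1CC1[C:9]#[CH:4]` carries a cyclopropyl group on C9 and a hydrogen on C4; the step as a whole is `CC(=O)[C:7]#[N+:1][O-:5].C1CC1[C:9]#[CH:4]>>CC(=O)[c:7]1[n:1][o:5][cH:4][c:9]1C1CC1`. The step drawn here, read from left to right, is a 1,3-dipolar cycloaddition of a nitrile oxide to an alkyne.

In the molecule with the acetyl group, C7, N1 and O5 stand in a chain: a triple bond joins C7 to N1, a single bond joins N1 to O5, N1 bears a formal positive charge and O5 a formal negative charge. The carbonyl carbon of the acetyl group is bonded directly to C7, and that carbon also bears the methyl group and the carbonyl oxygen. The other molecule is a terminal alkyne: a triple bond joins C9 to C4, and C9 is bonded to one carbon of a three-membered carbon ring. Two bonds form. C7-C9 forms between the carbon bearing the acetyl group and the carbon bearing the cyclopropyl group, and O5-C4 forms between the negatively charged oxygen and the carbon bearing the hydrogen. Written with localised bonds, C9-C4 drops to a double bond, and C7-N1 drops to a double bond. No bond inside the acetyl group or the cyclopropyl group changes, and the product holds every atom of both molecules. At the saddle point the reacting atoms C7, N1, O5, C4 and C9 form a ring of five atoms. New in `CC(=O)[c:7]1[n:1][o:5][cH:4][c:9]1C1CC1` is the ring closed by C7-C9 and O5-C4, which carries no formal charges: C7 now bears the acetyl group, C9 the cyclopropyl group and C4 its hydrogen.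

In this class two molecules meet at the saddle point; level, geometries and harmonic frequencies: B3LYP-D3(BJ)/def2-SVP, gas phase; both barriers count from the separated molecules. Added here is the change in zero-point energy, the energy that a molecule's vibrations keep even at absolute zero. In electronic energy 8.8 kcal/mol, with zero-point energy 9.6 kcal/mol: this reaction's correction comes to +0.8 kcal/mol. 118 reactions of the class are counted: their median correction is +0.6 kcal/mol, and four of five run from +0.3 kcal/mol to +1.0 kcal/mol. Adding 0.6 kcal/mol to the electronic barrier of each of these reactions gave the one with zero-point energy to within 0.4 kcal/mol in at least four cases in five: the margin to keep. 8.8 kcal/mol plus 0.6 kcal/mol makes 9.4 kcal/mol; computed: 9.6 kcal/mol; the gap, 0.2 kcal/mol, lies inside the margin.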